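Question: which bonds change when the alpha-oxoketene `C[C:10](=[O:9])[C:5](=[C:1]=[O:8])C(C)C` meets cyclobutanone `[O:2]=[C:3]1CCC1`, and what does the calculation give for the barrier of the step?

On the ketene side, C5 bears an isopropyl group and stands between two carbons: C1, the ketene carbon, double-bonded to C5 and to O8, and C10, the acetyl carbon, which bears a methyl group and is double-bonded to O9. The atoms O9, C10, C5 and C1 make an unbroken chain of four. In cyclobutanone, C3 is the carbonyl carbon, double-bonded to O2, and belongs to a four-membered ring with a methylene group on each side. The reaction as drawn is `CC(C)[C:5]([C:10](C)=[O:9])=[C:1]=[O:8].C1C[C:3](=[O:2])C1>>CC(C)[C:5]1=[C:10](C)[O:9][C:3]2(CCC2)[O:2][C:1]1=[O:8]`. As drawn, from left to right, this step is a [4+2] cycloaddition of an alpha-oxoketene with a carbonyl compound to a 1,3-dioxin-4-one.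

Two bonds form, both between the molecules. O9-C3 joins the acetyl oxygen to the carbonyl carbon of cyclobutanone, and C1-O2 joins the ketene carbon to the carbonyl oxygen of cyclobutanone. Inside the chain, O9-C10 drops to a single bond, C10-C5 rises to a double bond and C5-C1 drops to a single bond. In cyclobutanone, C3-O2 drops to a single bond. As drawn, O8 stands on C1 by a double bond on both sides of the arrow. The product `C[C:10]1=[C:5](C(C)C)[C:1](=[O:8])[O:2][C:3]2(CCC2)[O:9]1` has a new six-membered ring of C5, C10, O9, C3, O2 and C1. In it C3 bears O9 and O2 and remains a member of the four-membered ring, which makes it the spiro centre shared by the two rings; C1 bears O8 as a ring carbonyl group; C10 bears its methyl group and C5 its isopropyl group, one on each end of the new double bond.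

Both barriers are electronic energies in the gas phase, counted from the separated molecules, on geometries from B3LYP-D3(BJ)/def2-SVP. Between B3LYP-D3(BJ)/def2-SVP and ωB97M-V/def2-TZVP this step's barrier moves by +4.5 kcal/mol: from 2.9 kcal/mol to 7.4 kcal/mol. Its class, 44 steps computed alike, has a median of +4.6 kcal/mol for that change, with eight of ten from +3.7 kcal/mol to +5.6 kcal/mol: this step lies inside that span. What to allow for on a next step of this class computed alike: 1.0 kcal/mol around the barrier at B3LYP-D3(BJ)/def2-SVP with the class's median added, as in eight of ten or more of these steps. On this step itself 2.9 kcal/mol with the median added gives 7.5 kcal/mol, 0.1 kcal/mol from the 7.4 kcal/mol at ωB97M-V/def2-TZVP: within that allowance; taken as it is, the barrier at B3LYP-D3(BJ)/def2-SVP misses that at ωB97M-V/def2-TZVP by 4.5 kcal/mol; this step is itself among the 44 steps counted.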